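As drawn, the reactant `C[c:2]1[c:1](O)[n:8][nH][c:7]1C` is a five-membered ring of three carbons and two adjacent nitrogens. C1 bears a hydroxyl group and is bonded to N8 on one side and to C2 on the other. C2 bears a methyl group and links C1 to C7. C7 bears the second methyl group and is bonded to the ring nitrogen that carries a hydrogen, which in turn is bonded to N8. In the product `C[C:2]1=[C:1](O)[N:8]2N[C@:7]21C` the bond C7-N8 forms across the ring. C7, N8 and the hydrogen-bearing nitrogen then make a ring of three atoms, while C1, C2, C7 and N8 make a ring of four, and the only double bond left in the drawing lies between C1 and C2. C7 ends with four single bonds.

The forecaster reasoned that the ring's cyclic stabilisation would be given up entirely and that two small rings would have to be made at once. It thought that the hydroxyl and methyl groups could compensate for none of this. The product was therefore expected to lie high above the reactant, and the transition state was expected to sit close to the product in geometry. The forecaster argued that a single new bond made in a single motion should give a path without any intermediate-like feature. The barrier was expected to be beyond ordinary thermal reach.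

Two conventions are needed for what comes next: unless something else is named, an energy here is an electronic energy at B3LYP-D3(BJ)/def2-SVP in the gas phase, and a barrier is counted from the minimum at the reactant end of the path, and the bond orders are of Wiberg's kind, in the IAO basis.

The quantity to watch along the path is the separation of C7 and N8. Near the reactant end of the relevant stretch, the calculation gives the following position: at 6% of the stretch of the path in which the bonds change the electronic energy at B3LYP-D3(BJ)/def2-SVP in the gas phase is 98.7 kcal/mol above the minimum at the reactant end of the path, with C7-N8 at 1.97 Å (bond order 0.25). As for the top of the profile, the transition state comes at 22% of the stretch of the path in which the bonds change. On the location of that point: the blind forecast that the transition state would be late does not hold: judged by how far the bond changes have come, the transition state is early.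

For the height of the profile the calculation gives a barrier of 101.0 kcal/mol in electronic energy above the minimum at the reactant end of the path at B3LYP-D3(BJ)/def2-SVP in the gas phase. A single-point treatment on the same geometries gives a barrier of 96.5 kcal/mol in electronic energy above the minimum at the reactant end of the path at ωB97M-V/def2-TZVP//B3LYP-D3(BJ)/def2-SVP in the gas phase. Against the estimate made from the structures, the blind forecast of 85.0 kcal/mol for the barrier in electronic energy above the minimum at the reactant end of the path at B3LYP-D3(BJ)/def2-SVP in the gas phase came out 16.0 kcal/mol too low.

What remains is the descent toward the bicyclic product, where the same contact and the energy are again the things to look at. According to the calculation, at 93% of the stretch of the path in which the bonds change the electronic energy at B3LYP-D3(BJ)/def2-SVP in the gas phase is 85.6 kcal/mol above the minimum at the reactant end of the path, with C7-N8 at 1.57 Å (bond order 0.86). On the form of the profile between the two ends: the blind forecast that the path would run in one stage holds: the path runs in one stage.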